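What has to be known before any number is the step itself: `c1(-c2csc(N)n2)c(=O)c2cc([c:2](N3CCN(C[C@@H](C)O)CC3)[cH:5][c:1]2n(CC)c1)F.[CH3:4]>>C[C@H](CN1CCN([C:2]2=C(C=C3C(C(=CN([C:1]3[C@H:5]2[CH3:4])CC)c2nc(sc2)N)=O)F)CC1)O`.

The forecaster's first thought went to the radical that would result. The forecaster reasoned that its unpaired electron would sit at C1 next to the ring nitrogen. It expected that nitrogen to help through its lone pair. The forecaster argued that the electron would also spread through the remaining diene, and it concluded that this adduct should be more favourable than the simple adduct of benzene.

What happens here is an attack of a small carbon radical on a ring carbon of a six-membered aromatic ring.

What should the groups around the attacked carbon do? The forecaster judged the methyl radical to be fairly nucleophilic to neutral. It expected the ketone to help a little and the two nitrogens flanking C5 to work slightly against the addition. What would the electronic part of the barrier be? The forecaster reasoned that the extended delocalisation should bring it under the value for a plain arene. What does it cost to bring two molecules together? The forecaster assumed a free-energy charge from lost translational and rotational motion, and it added that charge to the electronic part.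

And the geometry? The forecaster reasoned that the step would be clearly exothermic in enthalpy, so the transition state should be early. It expected the forming C5-C4 bond to be long there.

How high is the climb, and on what scale is it measured? Energies are gas-phase free energy (Grimme's treatment of low modes, 1 atm and 298 K), measured from the separate molecules. A neural network potential named OrbMol v2 yielded the energies and structures. For this addition the calculation finds a 20.9 kcal/mol barrier. The blind forecast of 17.0 kcal/mol for the barrier lies 3.9 kcal/mol under the calculated value. The path was traced from a single initial conformer.

What is the balance of the two sides? The step carries a -1.7 kcal/mol reaction energy, between the isolated, relaxed molecules of both sides.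

Which lengths describe the ring around C5? The optimised structures give C5-C1 measuring 1.40 Å at the reactant end of the path and C2-C5 at 1.38 Å at the reactant end. On the opposite side of the step stand C5-C1 at 1.51 Å at the path's product end and C2-C5 at 1.51 Å at the path's product end, with C5-C4 at 1.55 Å at the end of the path beside them. The structure between the two has a C5-C1 length of 1.43 Å in the transition state and C2-C5 at 1.41 Å at the saddle point.

Where does the new bond stand in that structure? The calculation places C5-C4 at 2.18 Å at the transition state. The forecast of 2.30 Å for C5-C4 is 0.12 Å longer than the calculated value. The potential aims to copy ωB97M-V/def2-TZVPD. The energy of the separated reactants was raised by four tenths of a kcal/mol, a correction fitted to DFT on similar steps.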